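Take the drawing in front of you and read the groups at the labelled atoms: `C[CH:4]=[C:1]=O.O=[C:5]=[CH:2]C(F)(F)F>>C[C@H:4]1[C:1](=O)[C@H:2](C(F)(F)F)[C:5]1=O`. As drawn, from left to right, this step is a [2+2] cycloaddition of two ketenes to a cyclobutane-1,3-dione.

What do you have on the left? You have two molecules, and each has a chain of two carbon atoms and an oxygen atom joined by double bonds. In `C[CH:4]=[C:1]=O`, the methyl group sits on C4, and C1 is the carbon double-bonded to oxygen. In `O=[C:5]=[CH:2]C(F)(F)F`, the trifluoromethyl group sits on C2, and C5 is the carbon double-bonded to oxygen. Each of C4 and C2 also carries one hydrogen.

And on the right? You have one molecule, `C[C@H:4]1[C:1](=O)[C@H:2](C(F)(F)F)[C:5]1=O`, built on a ring of four carbon atoms.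

Which bonds are new? There are two, and each joins a carbon of one partner to a carbon of the other. C4-C5 forms, linking the carbon with the methyl group to the oxygen-bearing carbon of the fluorinated partner. C1-C2 forms, linking the oxygen-bearing carbon of the methyl partner to the carbon with the trifluoromethyl group.

Which bonds are gone? As drawn, no bond breaks outright, but two double bonds are lost: C4-C1 drops to a single bond, and C2-C5 drops to a single bond. What is new at C4 and C2? The drawing gives each of them a defined configuration as a stereocentre.

Each reaction energy is the difference between the separate, relaxed molecules of the two sides: what the product side has, less what the reactant side has; the class is one in which two molecules become one; the geometries, the harmonic frequencies and the energies all come from one level, B3LYP-D3(BJ)/def2-SVP in the gas phase. For this step the calculation gives a reaction energy of -27.7 kcal/mol in electronic energy and of -24.2 kcal/mol with zero-point energy: its correction is +3.5 kcal/mol. Zero-point energy is what vibrations hold even at absolute zero; two molecules end as one, so free motion has turned into further vibrations, and the product side holds more zero-point energy. Class aside, over 22,029 computed steps in which two molecules become one, none larger than 28 non-hydrogen atoms, around a median of +4.5 kcal/mol, four in five of the corrections lie from +3.4 kcal/mol to +5.6 kcal/mol; where no class is known, add 4.5 kcal/mol to the electronic reaction energy and keep a margin of 1.1 kcal/mol. That count is mostly of cycloadditions, though, and a whole class of any kind can lie outside its margin. Narrowed to this class (52 counted steps) the median correction is +3.4 kcal/mol and four in five fall between +3.2 kcal/mol and +3.7 kcal/mol; the step told here stands inside that range. The class's rule gives a further step's reaction energy with zero-point energy as its electronic reaction energy plus 3.4 kcal/mol, give or take 0.3 kcal/mol, as far as that range reaches from the median; a margin here is on the correction alone, not on the reaction energy's own accuracy. The coarser rule, worked on this step, gives -23.2 kcal/mol where the calculation has -24.2 kcal/mol: 1.0 kcal/mol apart, inside the coarser rule's margin of 1.1 kcal/mol. Worked with the class's median, -27.7 kcal/mol plus 3.4 kcal/mol comes to -24.3 kcal/mol, 0.1 kcal/mol from the computed -24.2 kcal/mol, inside the class's margin of 0.3 kcal/mol; here the class's rule comes nearer.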